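In `O=[C:4]=[C:6](F)F.COC(=O)[C:8]#[C:1]C>>COC(=O)[C:8]1=[C:1](C)[C:6](F)(F)[C:4]1=O`, two fluorine atoms sit on C6 and a carbonyl oxygen sits on C4, while the alkyne carries a methyl group on C1 and an ester group on C8. Partner A is `O=[C:4]=[C:6](F)F`, which bears C4 and C6, and partner B is `C[C:1]#[C:8]C(=O)OC`, which bears C1 and C8. As drawn, from left to right, this step is a [2+2] cycloaddition of a ketene with an alkyne to a cyclobutenone.

Two bonds form: C6-C1 joins the carbon bearing the fluorines to the carbon bearing the methyl group, and C4-C8 joins the carbonyl carbon to the carbon bearing the ester group. C6-C4 drops to a single bond, and the triple bond C8-C1 ends as a double bond. The product, `COC(=O)C1=C(C)C(F)(F)C1=O`, holds a four-membered ring.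

By bond order is meant the Wiberg bond order in the IAO basis, by charge the IAO charge, at B3LYP-D3(BJ)/def2-SVP. Do the two new bonds form at one pace, or does one of them come further by the transition state? Where between reactant and product does that saddle point lie? Which partner gives electrons to the other, and what does it cost to bend each one into shape?

The optimised saddle point has 2.83 Å for C6-C1 and 1.97 Å for C4-C8 at the transition state. Its forming bonds show a C4-C8 bond order of 0.33 and a C6-C1 bond order of 0.08. The two multiple bonds of the partners stand at a C6-C4 bond order of 1.48 and a C8-C1 bond order of 2.38. In terms of progress, C4-C8 has made 33% of its change in bond order, and C6-C1 has made 8% of its change in bond order. Along the path C6-C1 lags behind C4-C8. The path runs in two stages through a single transition state, with no minimum between them. On the position of this point along the path, the saddle point is early.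

Electrons move between the partners at this point: partner B has given up 0.20 e of charge at the transition state, and partner A has taken up 0.20 e of charge at the transition state.

For the energies, unless something else is named, an energy here is a free energy (low modes after Grimme, 1 M) at ωB97M-V/def2-TZVP on geometries from B3LYP-D3(BJ)/def2-SVP in the gas phase and a barrier is counted from the complex of the two partners. Among the frontier orbitals, the gap from the HOMO of partner B to the LUMO of partner A at B3LYP-D3(BJ)/def2-SVP, 4.6 eV, is smaller than the gap from the HOMO of partner A to the LUMO of partner B at B3LYP-D3(BJ)/def2-SVP, 5.6 eV. As for the cost of bending, the electronic distortion energy of partner A at B3LYP-D3(BJ)/def2-SVP in the gas phase, 12.9 kcal/mol, is larger than that of partner B, 3.9 kcal/mol. The 12.9 kcal/mol of electronic energy to distort partner A, the 3.9 kcal/mol of electronic energy to distort partner B and the electronic interaction energy of -13.9 kcal/mol between them add up to the barrier of 2.9 kcal/mol in electronic energy above the separated molecules at B3LYP-D3(BJ)/def2-SVP in the gas phase.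

How high is the step itself? The calculation gives a barrier that comes to 13.6 kcal/mol in free energy (low modes after Grimme, 1 M) above the complex of the two partners at ωB97M-V/def2-TZVP//B3LYP-D3(BJ)/def2-SVP in the gas phase. And where does the step end? Its close comes with a reaction energy that comes to -65.2 kcal/mol in free energy (low modes after Grimme, 1 M) between the minima at the two ends of the path at ωB97M-V/def2-TZVP//B3LYP-D3(BJ)/def2-SVP in the gas phase.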